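Here is the problem as it is set. You are given the step `[H]/N=[C:7](\C)[CH:1](N)[CH:2](C)[OH:3]>>C/[CH:2]=[CH:1]/N.[H]/N=[C:7](/C)[OH:3]`, in which one molecule gives two. How high is the barrier, and how long are the bonds C7-O3, C1-C7 and C2-O3 at the transition state? Energies are given in electronic energy at B3LYP-D3/TZVP in the gas phase, unless something else is named, and a barrier is counted from the reactant as the data set optimised it on its own. Bond orders and charges are ours, at B3LYP-D3(BJ)/def2-SVP on the geometries of the RGD1 data set; the energies are that set's own, at B3LYP-D3/TZVP; the set assigned the saddle point to this reaction with a trained classifier, and it reports no path followed from it at a DFT level.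

Now the solution, and you begin with the drawn structures. What does the reactant `[H]/N=[C:7](\C)[CH:1](N)[CH:2](C)[OH:3]` look like? C1 carries an amino group and is bonded to two carbons: the imine carbon C7, which bears a methyl group, and C2, which bears a methyl group and the hydroxyl oxygen O3. What do the products look like? In `C/[CH:2]=[CH:1]/N` the atoms C1 and C2 share a double bond, and the amino group sits on C1. In `[H]/N=[C:7](/C)[OH:3]` the oxygen O3 is bonded to C7, which keeps its double bond to nitrogen and its methyl group.

Which bonds change, then? Set the pictures side by side. C7-O3 forms. C1-C7 breaks. C2-O3 breaks. C1-C2 rises to a double bond. Which atoms take part? O3, C2, C1 and C7, and these close a ring of four atoms at the transition state. The hydroxyl group keeps its hydrogen on both sides.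

What would you expect from the structures alone? The forecaster reasoned that the oxygen must bridge two carbons that are poorly aligned in so small a ring, so that the barrier should be large. It thought that the amino group on C1 and the imine nitrogen on C7 would polarise the transition state in a push-pull sense, and that this should keep the barrier below the worst cases of the kind. On the geometry, the forecaster expected the breaking bond from C2 to O3 to be stretched beyond a normal single bond. The forecaster reasoned that bonding to the electrophilic imine carbon would run a bit ahead of cleavage, so that the forming bond from C7 to O3 should be slightly the shorter of the two.

How high is the climb? The calculation gives a barrier of 69.4 kcal/mol in electronic energy at B3LYP-D3/TZVP in the gas phase (above the reactant as the data set optimised it on its own). On the barrier: the blind forecast of 48.0 kcal/mol for the barrier in electronic energy at B3LYP-D3/TZVP in the gas phase (above the reactant as the data set optimised it on its own) was 21.4 kcal/mol too low. What about the two sides of the step? The calculation gives a reaction energy in electronic energy at B3LYP-D3/TZVP in the gas phase (between the molecules of the two sides, each as the data set optimised it on its own) that comes to 5.1 kcal/mol. For the back reaction it gives a 64.3 kcal/mol reverse barrier in electronic energy at B3LYP-D3/TZVP in the gas phase (above the separate products, each as the data set optimised it on its own).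

Now the geometry of the four-membered ring. The calculation gives lengths of 1.56 Å for C7-O3 and 1.78 Å for C1-C7 and 1.92 Å for C2-O3 at the transition state. On the forming bond: the forecast of 1.95 Å for C7-O3 was 0.39 Å too long. On the breaking bond to oxygen: the forecast of 2.02 Å for C2-O3 was 0.10 Å too long, which counts as a hit.

How far has each bond changed in that one picture? A word on the measures you need here: charges are IAO charges and bond orders are Wiberg bond orders in the IAO basis, at B3LYP-D3(BJ)/def2-SVP on the data set's geometries. On the bonds to oxygen: C7-O3 has made 69% of its change in bond order at the transition state, and C2-O3 has made 57% of its change in bond order. On the carbon-carbon bond that breaks: C1-C7 has made 35% of its change in bond order. The remaining ring bond appears as C1-C2 with a bond order of 1.17. Where does the charge sit? The calculation gives a charge of -0.49 e on O3 and a charge of 0.33 e on C7.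

In short: a barrier of 69.4 kcal/mol in electronic energy at B3LYP-D3/TZVP in the gas phase (above the reactant as the data set optimised it on its own); C7-O3 at 1.56 Å and C1-C7 at 1.78 Å and C2-O3 at 1.92 Å at the transition state.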